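`C[C@@H:4]1[CH:7]=[CH:5][O:2]1`

Note to self, starting at the reacting atoms: the one group beyond hydrogen on any of them is a methyl on C4, and the whole step is `C[C@@H:4]1[CH:7]=[CH:5][O:2]1>>C/[CH:4]=[CH:7]/[CH:5]=[O:2]`. The step drawn here, read from left to right, is a four-electron ring opening of a 2H-oxete.

The reactant is a four-membered ring of one oxygen and three carbons, and all four ring atoms are reacting atoms. Going round it: O2 is bonded to C4 and C5, C5 is double-bonded to C7, and C7 is bonded to C4, which closes the ring back to O2. C4 is the one saturated ring carbon. It carries O2, C7, the methyl group and one hydrogen, and it is a stereocentre as drawn. C5 and C7 are the two alkene carbons, each with a single hydrogen and no other group. O2 links the saturated carbon to an alkene carbon and has no other partner. Nothing on either side carries a formal charge.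

Now the bonds, four of them in all. O2-C4 breaks, and it is the one link between atoms that is lost outright. O2-C5 rises to a double bond. C7-C4 rises to a double bond. C5-C7 drops to a single bond. No bond forms between atoms that were unbonded in the ring, so the same connections remain, minus one.

The product is an open chain, an aldehyde. C5 now bears the carbonyl oxygen O2 and its hydrogen. C4 has lost its stereocentre and bears the methyl group and a hydrogen on a new alkene, drawn as the E isomer.

Electronic energies in the gas phase, barriers from the reactant at its lowest located minimum; both levels on geometries from B3LYP-D3(BJ)/def2-SVP. This step's barrier reads 23.3 kcal/mol at B3LYP/def2-SVP and 23.0 kcal/mol at B3LYP-D3(BJ)/def2-SVP, a move by -0.3 kcal/mol. In its class, 206 steps computed alike, the same change comes to -0.5 kcal/mol in the median and to between -0.9 kcal/mol and 0.0 kcal/mol in eight of ten: this step lies inside that span. Between B3LYP/def2-SVP and B3LYP-D3(BJ)/def2-SVP the class's median move is small, -0.5 kcal/mol: on a next step of this class computed alike it is the allowance that counts: 0.5 kcal/mol around the barrier at B3LYP/def2-SVP with the median added, as in eight of ten or more of these steps. Tried on this step: 22.8 kcal/mol expected, 23.0 kcal/mol found at B3LYP-D3(BJ)/def2-SVP: off by 0.2 kcal/mol, inside the allowance.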